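The forecaster saw two drawn molecules, the product, the bonds that change, and the kind of barrier that was asked for. It saw no optimised geometry and no energy. The whole reaction is `Clc1ccccc1[N:6]=[N+:1]=[N-:8].C[C:3](C)=[CH2:9]>>C[C:3]1(C)[N:8]=[N:1][N:6](c2ccccc2Cl)[CH2:9]1`, and partner A is `[N-:8]=[N+:1]=[N:6]c1ccccc1Cl`, which bears N1, N6 and N8, and partner B is `[CH2:9]=[C:3](C)C`, which bears C3 and C9.

What do the drawings alone say? In partner A the three nitrogen atoms stand in a row, N6 next to N1 and N1 next to N8. N6 carries the chlorophenyl ring and N8 is the open end. In partner B the methylene carbon C9 is joined by a double bond to C3, and C3 carries two methyl groups. In the product N6-C9 forms and N8-C3 forms, so a ring of five atoms closes, with the two methyl groups on the carbon next to N8.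

How did the forecaster picture the two new bonds? The forecaster reasoned that the chlorophenyl group would pull electron density from N6, and so mistook that end for the electrophilic one, which in an azide is the terminal nitrogen, N8. It thought of C9 as the open and nucleophilic end of the alkene. The contact between N6 and C9 was therefore expected to be the tighter of the two at the saddle point. The forecaster argued that the two methyl groups on C3 would keep N8 at a greater distance, and it reasoned, from the same mistake, that N8 would be the weaker electrophile as well, though N8 is the more electrophilic end.

How did it come to a barrier and to a place for the saddle point? The forecaster judged that the two partners would be poorly matched electronically and that the addition should therefore be sluggish. It assumed that a part of the cost of bringing the partners together would already be paid in their complex. The saddle point was expected to come early on the way to the ring.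

The geometry comes up next. The optimised saddle point has the reacting atoms in a ring of five, with a single imaginary frequency of 386i cm-1. For the bond at the aryl-bearing nitrogen it shows an N6-C9 distance of 2.16 Å at the transition state. On this bond, the forecast of 2.15 Å for N6-C9 was 0.01 Å too short, which counts as a hit.

What of the bond at the carbon with the two methyl groups? There the same structure has an N8-C3 distance of 2.13 Å. The forecast of 2.45 Å for N8-C3 was 0.32 Å too long. At the far end of the path the ring holds an N6-C9 distance of 1.46 Å at the product end of the path and an N8-C3 distance of 1.50 Å.

How far have the bonds come at that point? A convention is needed here: the bond orders are of Wiberg's kind, in the IAO basis and the charges are IAO charges, at B3LYP-D3(BJ)/def2-SVP. By that count N6-C9 has covered 33% of the way to its product bond order at the transition state, and N8-C3 has covered 37% of the way to its product bond order. The old bonds can be asked too: the analysis assigns a bond order of 1.51 for C9-C3 and a bond order of 1.36 for N6-N1. As to where the saddle point lies on the path, the blind forecast that the transition state would be early holds: the saddle point is early.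

What does it cost to bring the partners into that shape? Throughout, energies are given in free energy (harmonic, 1 M) at ωB97M-V/def2-TZVP//B3LYP-D3(BJ)/def2-SVP in the gas phase, unless something else is named, and a barrier is counted from the complex of the two partners. Splitting the electronic barrier into its parts, the 22.5 kcal/mol of electronic energy to distort partner A, the 8.3 kcal/mol of electronic energy to distort partner B and the electronic interaction energy of -16.9 kcal/mol between them add up to the barrier of 13.9 kcal/mol in electronic energy above the separated molecules at B3LYP-D3(BJ)/def2-SVP in the gas phase.

How does the charge move between the two? In the calculation partner B has given up 0.09 e of charge at the transition state. Among the frontier orbitals, the gap from the HOMO of partner A to the LUMO of partner B at B3LYP-D3(BJ)/def2-SVP, 6.9 eV, is larger than the gap from the HOMO of partner B to the LUMO of partner A at B3LYP-D3(BJ)/def2-SVP, 5.5 eV.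

Where does the path end? For the closed ring the calculation finds a reaction energy of -19.8 kcal/mol in free energy (harmonic, 1 M) between the minima at the two ends of the path at ωB97M-V/def2-TZVP//B3LYP-D3(BJ)/def2-SVP in the gas phase.

How high is the climb itself? The saddle point stands for a 27.5 kcal/mol barrier in free energy (harmonic, 1 M) above the complex of the two partners at ωB97M-V/def2-TZVP//B3LYP-D3(BJ)/def2-SVP in the gas phase. Against that number, the blind forecast of 26.0 kcal/mol for the barrier in free energy (harmonic, 1 M) above the complex of the two partners at ωB97M-V/def2-TZVP//B3LYP-D3(BJ)/def2-SVP in the gas phase was 1.5 kcal/mol too low, which counts as a hit.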